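Could you walk me through what this step does at its atoms, and how it stands among the steps of its class?

Here is the step as drawn: `COC[C:3](c1ccco1)=[O+:9][BH-:4](C)C>>COC[C@@H:3](c1ccco1)[O:9][B:4](C)C`. The step drawn here, read from left to right, is a hydride shift from boron to carbon in the Lewis adduct of a borane and a carbonyl compound.

On the left, C3 carries a methoxymethyl group and a furan ring, joined through the ring carbon next to the ring oxygen, and it is double-bonded to O9. O9 bears a formal positive charge and is bonded to B4. B4 bears a formal negative charge and holds two methyl groups and H4. The carbonyl partner of this adduct is a ketone, and the borane partner is dimethylborane.

On the right stands a neutral molecule with no formal charges. C3 carries four different groups: the methoxymethyl group, the furan ring, O9 and the former H4, and the drawing specifies one configuration at this new stereocentre. B4 has three partners, namely two methyl groups and O9. H4-C3 is the new bond. B4-H4 breaks: H4 passes from B4 to C3. C3-O9 drops to a single bond.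

The comparison is of electronic energies in the gas phase; the geometries come from B3LYP-D3(BJ)/def2-SVP and stay the same at both levels; reaction energies are differences between the reactant and the product, each at its lowest located minimum. From M06-2X/def2-TZVP to ωB97M-V/def2-TZVP this step's reaction energy goes from -44.1 kcal/mol to -42.5 kcal/mol: the reaction energy shifts by +1.6 kcal/mol. For this class (253 counted steps), the median shift is +2.2 kcal/mol and eight of ten fall between +1.8 kcal/mol and +2.6 kcal/mol; this step, one of those counted, lies under that span. For a further step of this class, the estimate of the reaction energy at ωB97M-V/def2-TZVP is the value at M06-2X/def2-TZVP plus 2.2 kcal/mol, usually to within 0.4 kcal/mol, as far as that span reaches from the median; the margin is on the shift between the two levels alone, not on how accurate either level is. For this step the rule yields -44.1 kcal/mol plus 2.2 kcal/mol, that is -41.9 kcal/mol; the value computed at ωB97M-V/def2-TZVP is -42.5 kcal/mol; the difference, 0.6 kcal/mol, is outside the margin.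

How often such an estimate holds was counted on some computed cases of the class; for further cases it may hold less often.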